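`C[N+:8](=[CH2:1])[N-:9]C(=O)c1ccccc1.C[C:5]#[CH:4]>>C[N:8]1[CH2:1][C:5](C)=[CH:4][N:9]1C(=O)c1ccccc1`

`C[N+:8](=[CH2:1])[N-:9]C(=O)c1ccccc1.CS[C:5]#[CH:4]>>CS[C:5]1=[CH:4][N:9](C(=O)c2ccccc2)[N:8](C)[CH2:1]1`

The two reactions shown share their class: either one, taken from left to right as drawn, is a 1,3-dipolar cycloaddition of an azomethine imine to an alkyne.

The same azomethine imine stands on the left-hand side of both the methyl member and the methylthio member, and a five-membered ring stands on the right-hand side of both. In that azomethine imine, the methylene carbon C1 is double-bonded to N8, which carries a positive charge and a methyl group. N8 is bonded to N9, which carries a negative charge and a benzoyl group. Beside it on the left-hand side stands a terminal alkyne as a separate molecule, with a triple bond between C4, which bears a hydrogen, and C5. The right-hand side of each reaction is one neutral molecule, with N8, C1, C5, C4 and N9 as its ring atoms. Two bonds are new there: C1-C5 forms between the methylene carbon and the alkyne carbon that bears the group, and N9-C4 forms between the negative nitrogen and the alkyne carbon with the hydrogen. The double bond C1-N8 drops to a single bond, and the triple bond C5-C4 drops to a double bond. The formal charges on N8 and N9 are gone.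

The one group that is changed sits on C5: a methyl group in the methyl member, and a methylthio group, joined through its sulfur, in the methylthio member. That places it directly on an atom whose bonds change, on both sides of the reaction. On the left-hand side C5 is an alkyne carbon; on the right-hand side it is a ring carbon, bonded to C1 and double-bonded to C4.

Lower means more negative or less positive, and a lower member is named only where the two differ by more than 1.0 kcal/mol; the structures of reactants and products were optimised once, at B3LYP-D3(BJ)/def2-SVP, and their harmonic frequencies come from that level too; neither the level nor the medium changes: each number is a reaction energy at B3LYP-D3(BJ)/def2-SVP in the gas phase; both reaction energies are defined alike: the difference between the separate, relaxed molecules of the two sides, with the left-hand side subtracted; free energy is meant at 298.15 K, with each molecule as an ideal gas at 1 atm; both reactions join two molecules into one; the entropy lost with the free motion of two molecules enters only the free energy, with a plus sign.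

The reaction energies in electronic energy are -60.2 kcal/mol (the methyl member) and -63.1 kcal/mol (the methylthio member); the two differ by 2.9 kcal/mol, with the methylthio member the lower.

In free energy the methyl member shows a reaction energy of -43.5 kcal/mol, the methylthio member one of -45.3 kcal/mol, so that the methylthio member lies 1.8 kcal/mol lower.

Subtracting the methyl member's reaction energy from the methylthio member's gives the energy of a formal exchange: the methylthio member's reaction forwards, the methyl member's backwards.

The step from electronic energy to free energy changes the reaction energy of the methyl member by +16.7 kcal/mol and that of the methylthio member by +17.8 kcal/mol; the difference was -2.9 kcal/mol and becomes -1.8 kcal/mol: a change of 1.1 kcal/mol.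

From 92 reactions of this class 79 pairs were formed and counted: the median shift of a reaction energy is 17.6 kcal/mol in size, the median change of a difference 0.7 kcal/mol; eight in ten differences change by 1.1 kcal/mol or less; a lower member can be named in electronic energy in 55 pairs: in free energy the same member is lower in 54, the other in none, and the call is too close in 1; this pair is part of that count.

Looking ahead to the next pair of this class, the difference in electronic energy serves as the estimate in free energy, to within 1.1 kcal/mol eight times out of ten; the lower member stays the lower in 54 of 55 pairs that can be ranked; one reaction energy alone shifts by 17.6 kcal/mol in the median, at least double the 0.7 kcal/mol of a difference; agreement between the two settings is counted; the accuracy of the harmonic treatment is a separate matter.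

In this pair the difference changes by 1.1 kcal/mol, within the rule's 1.1 kcal/mol; in electronic energy as in free energy, the lower reaction energy belongs to the methylthio member.

How often such an estimate holds was counted on some computed cases of the class; for further cases it may hold less often.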